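`CC(C)(C)[C@H]1C[C@H:1]2[N:6]=[N:9][C@@H:5]1[CH:4]=[N:8]2>>CC(C)(C)[C@H]1C[CH:1]=[N:8][CH:4]=[CH:5]1.[N:9]#[N:6]`

`C1C[C@H:1]2[N:6]=[N:9][C@@H:5]1[CH:4]=[N:8]2>>C1C[CH:1]=[N:8][CH:4]=[CH:5]1.[N:9]#[N:6]`

Read from left to right, both reactions drawn here are of one class: each is a retro-Diels-Alder loss of dinitrogen from the bridged adduct of an azine and an alkene or allene.

The tert-butyl member has a tert-butyl group on one ring carbon, and the hydrogen member has a plain hydrogen on that same carbon; the two drawings are otherwise alike. Each starting material is a bridged bicycle, with three two-atom bridges running between the same two bridgehead carbons. Those bridgeheads are C1 and C5. One bridge is a nitrogen-nitrogen double bond, N9-N6. The second is a carbon-nitrogen double bond, N8-C4. The third is a saturated two-carbon bridge made of a methylene and the carbon that carries the changed group. That carbon is bonded directly to C5, and the methylene links it to C1. C5 is one end of a bond that breaks, so the group stands next to a reacting atom and on none itself.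

In both members, two bonds break: C5-N9 and N6-C1. N9 and N6 leave as dinitrogen, and N9-N6 rises to a triple bond. C5-C4 and C1-N8 each rise to a double bond, and N8-C4 drops to a single bond. The other product is a six-membered ring of five carbons and one nitrogen, with two double bonds. The carbon carrying the changed group stays saturated in that ring.

The zero of both barriers is the reactant at its lowest located minimum; the geometries come from B3LYP-D3(BJ)/def2-SVP for both kinds of energy, the harmonic frequencies from the same level; a gap is called only where it is larger than 1.0 kcal/mol; the level and the medium stay the same throughout: B3LYP-D3(BJ)/def2-SVP, in the gas phase; to get the zero-point-corrected energy, the harmonic vibrations' zero-point energy is added to the electronic energy.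

In electronic energy the barrier is 9.3 kcal/mol for the tert-butyl member and 7.7 kcal/mol for the hydrogen member; the hydrogen member's is the lower by 1.6 kcal/mol.

The tert-butyl member's barrier stands at 7.3 kcal/mol and the hydrogen member's at 5.8 kcal/mol in the zero-point-corrected energy, a gap of 1.5 kcal/mol with the hydrogen member as the lower.

Going from electronic energy to the zero-point-corrected energy, the barrier of the tert-butyl member moves by -2.0 kcal/mol, that of the hydrogen member by -1.9 kcal/mol: the gap (the hydrogen member's barrier less the tert-butyl member's) goes from -1.6 kcal/mol to -1.5 kcal/mol and so moves by 0.1 kcal/mol.

For the 416 pairs counted in this class, which 385 reactions make up, a single barrier moves by a median of 1.9 kcal/mol, the gap of a pair by a median of 0.1 kcal/mol, signs left aside; eight of ten gaps stay within 0.1 kcal/mol; of the 71 pairs whose gap is called in electronic energy, the order in the zero-point-corrected energy is the same in 59, the reverse in none and too close to call in 12; the class's count takes in this pair too.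

If a further pair of this class is in question, the gap in electronic energy stands for the gap in the zero-point-corrected energy, give or take 0.1 kcal/mol in eight cases of ten; the barriers themselves move at least twice as far: 1.9 kcal/mol in the median against 0.1 kcal/mol; the 0.1 kcal/mol comes from the spread of the gaps' moves and says nothing of the error of the harmonic treatment.

Worked on this pair: a move of 0.1 kcal/mol, within the allowance of 0.1 kcal/mol; the hydrogen member has the lower barrier in electronic energy and in the zero-point-corrected energy alike: the order holds.

How often such an estimate holds was counted on some computed cases of the class; for further cases it may hold less often.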